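One aryl group stands on the reacting chain in `FC(F)(F)c1ccc(/[CH:3]=[CH:4]/[CH:2]=[CH:9]\[CH:1]=[CH2:6])cc1>>FC(F)(F)c1ccc([C@@H:3]2[CH2:6][CH:1]=[CH:9][CH:2]=[CH:4]2)cc1`. The step drawn here, read from left to right, is a 6 pi electrocyclic ring closure. The reactant is an open-chain triene of six carbons, which run C3, C4, C2, C9, C1, C6 along the chain. Its double bonds are C4-C3, C9-C2 and C6-C1, and the single bonds C2-C4 and C1-C9 link them. C3, the substituted end of the chain, carries one hydrogen and a phenyl ring. That ring has a trifluoromethyl group on the carbon para to the one bonded to C3, and the group is attached to no reacting atom directly. C4, C2, C9 and C1 each carry one hydrogen and no other substituent. C6 is a methylene end with two hydrogens. The double bond C4-C3 is drawn trans, with the aryl group and C2 on opposite sides. The double bond C9-C2 is drawn cis, with C4 and C1 on the same side. The reactant has no stereocentre.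

The two ends of the chain are joined: C6-C3 forms, and it is the one new sigma bond of the step. Each of C4-C3, C9-C2 and C6-C1 drops to a single bond, and each of C2-C4 and C1-C9 rises to a double bond. No atom leaves, and every hydrogen stays on its carbon. What is new in the product, a cyclohexadiene, is the six-membered carbon ring closed by C6-C3. C6 is now a ring methylene, and C3 is a stereocentre, drawn as one configuration, that bears hydrogen, the aryl group, C4 and C6.

In this class one molecule passes through the saddle point; level, geometries and harmonic frequencies: B3LYP-D3(BJ)/def2-SVP; an ideal gas, 298.15 K, 1 atm; barriers count from the reactant at its lowest located minimum. Added here are the changes in zero-point energy and thermal enthalpy and the entropy term, which is minus the temperature times the change in entropy. The barrier goes from 28.0 kcal/mol in electronic energy to 28.6 kcal/mol in free energy: by +0.6 kcal/mol. By itself the entropy term is +1.6 kcal/mol: on one molecule's way to the saddle point, translation and nearly all rotation stay as they were. 173 reactions counted for the class: a median correction of +0.8 kcal/mol, four in five between 0.0 kcal/mol and +1.3 kcal/mol; here it lies inside that range. Among these reactions a correction of +0.8 kcal/mol brought the electronic barrier to the one in free energy, within a margin of 0.8 kcal/mol, in at least four cases in five. This reaction's own sum, 28.8 kcal/mol, misses the computed 28.6 kcal/mol by 0.2 kcal/mol: inside the margin.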